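`C[C:5](=O)[C:6](N)(O)[C:7](C)=[CH2:2]`

Bonds to make and break, by label: C2-C5 and C6-C5, in `C[C:5](=O)[C:6](N)(O)[C:7](C)=[CH2:2]>>C[C:5](=O)[CH2:2]/[C:7](C)=[C:6](\N)O`. By its class are meant the steps of two public data sets, computed anew, that share its pattern of bonds formed, broken and changed in order between the same elements.

The reactant is an open chain with no ring as drawn. C6 is a saturated carbon with four substituents: an amino group, a hydroxyl group, the carbonyl carbon C5 and the alkene carbon C7. C5 belongs to an acetyl group, so it bears a methyl group and a doubly bonded oxygen, and its remaining bond goes to C6. C7 bears a methyl group, has a single bond to C6 and a double bond to C2. C2 is the methylene end of that alkene, with two hydrogens on it. Read along the chain, the four reacting atoms run C2, C7, C6, C5, so the acetyl group starts on one end of this run and the open alkene carbon stands on the other.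

The acetyl group changes carbons: C6-C5 breaks and C2-C5 forms. In the same step C6-C7 rises to a double bond and C2-C7 drops to a single bond. Reactant and product are isomers, and the bonds to hydrogen stay as they are. At the saddle point C2, C5, C6 and C7 form a ring of four atoms. New in the product are the bond from C2 to the acetyl carbon and the double bond between C6 and C7, and the product is again an open chain: C2 is now a methylene link between C5 and C7, and C6 is an alkene carbon bearing the amino and hydroxyl groups.

The geometries come from B3LYP-D3(BJ)/def2-SVP; the barriers, electronic energies in the gas phase, count from the minimum at the reactant end of the path. At M06-2X/def2-TZVP this step's barrier is 56.7 kcal/mol, at ωB97M-V/def2-TZVP 58.3 kcal/mol: a move by +1.6 kcal/mol. The 808 steps of its class computed alike show +0.4 kcal/mol in the median for that change, eight of ten between -1.1 kcal/mol and +2.2 kcal/mol: this step lies inside that span. The class's median move, +0.4 kcal/mol, is small: what counts on a next step of this class computed alike is the allowance: the barrier at M06-2X/def2-TZVP with the median added came within 1.8 kcal/mol of the barrier at ωB97M-V/def2-TZVP in eight of ten or more of these steps. For this step too the sum came within the allowance: 57.1 kcal/mol, 1.2 kcal/mol from its barrier at ωB97M-V/def2-TZVP; taken as it is, the barrier at M06-2X/def2-TZVP misses that at ωB97M-V/def2-TZVP by 1.6 kcal/mol; this step is one of the 808 steps counted.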